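I read the structures before anything else. The reaction as drawn is `c1ccc([C:2]#[N+:4][S-:9])cc1.CO[C:3](C)=[CH2:7]>>CO[C@@:3]1(C)[S:9][N:4]=[C:2](c2ccccc2)[CH2:7]1`. One reactant is `c1ccc([C:2]#[N+:4][S-:9])cc1`: C2 is bonded to N4, and N4 to S9. The other reactant is `CO[C:3](C)=[CH2:7]`: a double bond joins C3 and C7. C7 is a bare methylene end. C3 bears a methyl group and the methoxy group. The second member swaps that methoxy for a cyanomethyl group, as in `C[C:3](CC#N)=[CH2:7]`. Nothing else changes. The group that varies sits directly on C3, an atom that gains a bond. In the cyanomethyl member a methylene stands between C3 and the cyano group.

Now the bonds. C2-C7 forms. S9-C3 forms. C7-C3 drops to a single bond, and C2-N4 drops to a double bond. The product `CO[C@]1(C)CC(c2ccccc2)=NS1` holds a five-membered ring.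

What would one expect from these structures alone? The forecaster pictured sulfur still closing while positive charge built up on C3. It reasoned that the oxygen lone pair of the methoxy group would stabilize that charge. The forecaster expected the methoxy group to raise the alkene frontier orbital and to make C7 a better nucleophile toward C2. The forecaster thought the cyano group would act only by mild inductive withdrawal across its methylene. It expected that alkene to behave as an almost unactivated olefin. The forecaster concluded that the methoxy member should have the lower barrier, and it guessed at the size of the gap.

Energies now: the setting, unless another is named: electronic energy, ωB97M-V/def2-TZVP//B3LYP-D3(BJ)/def2-SVP, the gas phase, with a barrier measured from the separated molecules. On the ordering of the two barriers, the blind forecast that the methoxy member would have the lower barrier does not hold: the barrier in electronic energy above the separated molecules at ωB97M-V/def2-TZVP//B3LYP-D3(BJ)/def2-SVP in the gas phase for the cyanomethyl member, 10.4 kcal/mol, is lower than that for the methoxy member, 11.9 kcal/mol. The blind forecast of 3.0 kcal/mol for the gap by which the methoxy member would lie below the other, both barriers taken in electronic energy above the separated molecules at ωB97M-V/def2-TZVP//B3LYP-D3(BJ)/def2-SVP in the gas phase, came out 4.5 kcal/mol too large. I write the effect of the swap on C3 down as one difference: the barrier in electronic energy above the separated molecules at ωB97M-V/def2-TZVP//B3LYP-D3(BJ)/def2-SVP in the gas phase of the cyanomethyl member lies 1.5 kcal/mol below that of the methoxy member.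

I look at the two transition states next, one bond at a time. The group sits on C3, the atom that S9 must reach. My next question is S9-C3. How long is it in each member? S9-C3 at the transition state of the methoxy member, 3.04 Å, is longer than that bond at the transition state of the cyanomethyl member, 2.81 Å. Then the other new bond, C2-C7, whose C7 is joined to C3. C2-C7 at the transition state of the cyanomethyl member, 2.23 Å, is longer than that bond at the transition state of the methoxy member, 2.19 Å.

I turn to bond orders. By bond order is meant the Wiberg bond order in the IAO basis, at B3LYP-D3(BJ)/def2-SVP. How far have the two forming bonds come? The mean share of their change in bond order that the two forming bonds have made at the transition state of the methoxy member, 24%, and that at the transition state of the cyanomethyl member, 27%, are about the same. Where does that put the saddle point on the path? The transition state is early in both members. How evenly do the two forming bonds change? The synchronicity at the transition state of the cyanomethyl member, 0.90, is larger than that at the transition state of the methoxy member, 0.72.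

Where does the step end? I look at each member's product, with its new ring closed. The reaction energy in electronic energy between the separate, relaxed molecules of the two sides at ωB97M-V/def2-TZVP//B3LYP-D3(BJ)/def2-SVP in the gas phase for the cyanomethyl member, -52.1 kcal/mol, is lower than that for the methoxy member, -48.3 kcal/mol. One more pair of barriers remains. The barrier in electronic energy above the separated molecules at B3LYP-D3(BJ)/def2-SVP in the gas phase for the methoxy member, 5.9 kcal/mol, and that for the cyanomethyl member, 5.4 kcal/mol, are about the same.

I come back to the one change on C3 and the bond that reaches it. And the S9-C3 distance at the transition state: does it go along with the barrier in this pair?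

In this pair the lower barrier in electronic energy above the separated molecules at ωB97M-V/def2-TZVP//B3LYP-D3(BJ)/def2-SVP in the gas phase goes with the shorter S9-C3 distance at the transition state.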